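At the reactant end of the path stand two partners, `C=[NH+][CH2-]` and `CC(C)=COC(F)(F)F`. The scheme, with the reacting atoms numbered, is `[CH2:3]=[NH+:2][CH2-:7].C[C:4](C)=[CH:8]OC(F)(F)F>>C[C:4]1(C)[CH2:3][NH:2][CH2:7][C@H:8]1OC(F)(F)F`. The step drawn here, read from left to right, is a 1,3-dipolar cycloaddition of an azomethine ylide to an alkene.

I start with the small partner, as I do with any scheme. It is a chain of three heavy atoms: C3 is double-bonded to N2, N2 carries the positive charge and one hydrogen, and C7 carries the negative charge. The second partner has its carbon-carbon double bond between C4 and C8. C4 bears two methyl groups, and C8 bears one hydrogen and the trifluoromethoxy group, attached through its oxygen.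

Matching the labels across the arrow tells me where everything goes. C3 ends up bonded to C4, the carbon with the two methyl groups, and C7 ends up bonded to C8, the carbon with the trifluoromethoxy group. Two new bonds form, C3-C4 and C7-C8. In the drawing, C3-N2 drops to a single bond, and C4-C8 drops to a single bond as well. The product, `C[C:4]1(C)[CH2:3][NH:2][CH2:7][C@H:8]1OC(F)(F)F`, is a ring of five atoms: C3, N2, C7, C8 and C4. Its nitrogen is neutral and keeps its hydrogen, and the drawing carries no formal charges any more. The path in hand is the exo one, with the reacting atoms forming a ring of five atoms at the transition state.

The setting, unless another is named: electronic energy, B3LYP-D3(BJ)/def2-SVP, the gas phase, with a barrier measured from the complex of the two partners. Bond orders are Wiberg bond orders in the IAO basis and charges are IAO charges. The pairs to watch along the path are C3 with C4 and C7 with C8. 2% of the way along the stretch of the path in which the bonds change, the electronic energy at B3LYP-D3(BJ)/def2-SVP in the gas phase lies 2.8 kcal/mol above the complex of the two partners; C3-C4 measures 2.84 Å (bond order 0.06), C7-C8 measures 2.84 Å (0.06).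

Where does the transition state lie? The transition state is reached at 36% of the stretch of the path in which the bonds change.

How high is it? The calculation gives a 5.7 kcal/mol barrier at B3LYP-D3(BJ)/def2-SVP in the gas phase, in electronic energy, above the complex of the two partners. Right beside it stands a 6.5 kcal/mol barrier at ωB97M-V/def2-TZVP//B3LYP-D3(BJ)/def2-SVP in the gas phase, in electronic energy, above the complex of the two partners.

How far have the two forming bonds come at that point? At the transition state the two forming bonds stand, on average, at 24% of their change in bond order; under 40% counts as early and over 60% as late, so it is early; the per cent of the stretch measures something else, the place on the way. The path runs in one stage.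

Now C3-C4 and C7-C8 again, the two new bonds of the ring. 52% of the way along the stretch of the path in which the bonds change, the electronic energy at B3LYP-D3(BJ)/def2-SVP in the gas phase lies 2.8 kcal/mol above the complex of the two partners; C3-C4 measures 2.23 Å (bond order 0.46), C7-C8 measures 2.32 Å (0.44). At 52% of that stretch the path is not yet at its end: the energy there lies 61.7 kcal/mol above the minimum at the product end of the path. The step comes out at a -58.9 kcal/mol reaction energy at B3LYP-D3(BJ)/def2-SVP in the gas phase, in electronic energy, between the minima at the two ends of the path. B3LYP-D3(BJ)/def2-SVP puts this step's reaction energy too high: on the same geometries ωB97M-V/def2-TZVP gives -67.8 kcal/mol.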